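In `O=[S:8]1(=O)[CH2:1][CH:4]=[C:7](C2CC2)[C@@H:9]1c1ccccc1` a phenyl group sits on C9, a ring carbon drawn with one hydrogen and a defined stereocentre, and bonded to S8. Next to C9 stands C7, which carries a cyclopropyl group and is joined to C4 by a double bond. C4 bears one hydrogen and is bonded to C1. C1 is a methylene carbon with no group on it, and it is the second carbon bonded to S8. Sulfur S8 carries two oxygens, each drawn with a double bond. The ring has five atoms, one sulfur and four carbons, and the two carbons on the sulfur differ as drawn: one holds a phenyl group and a hydrogen, the other two hydrogens.

Both carbon-sulfur bonds of the ring go in the same step: C1-S8 breaks and C9-S8 breaks. S8 leaves with its two oxygens as the small molecule `O=S=O`. What remains of the ring is the open chain `c1ccc(/[CH:9]=[C:7](/C2CC2)[CH:4]=[CH2:1])cc1`. In it C1-C4 rises to a double bond, C7-C9 rises to a double bond, and C4-C7 drops to a single bond. C1 is now a terminal methylene end, and C9 bears its phenyl group and one hydrogen, with a new stereogenic double bond to C7 in place of its stereocentre.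

We have computed 36 reactions of this reaction's class ourselves and counted them into a card (the numbers of one class's reactions, counted together); as drawn, each of them is a cheletropic loss of sulfur dioxide from a 3-sulfolene to a diene; these reactions all start from a 2-methyl-3-sulfolene with a group at position 3, or a 2-phenyl-3-sulfolene with a group at position 3 or 4; for each the path counted is the one that forms the new stereogenic double bond in the (E) form. Electronic energies throughout, at ωB97M-V/def2-TZVP//B3LYP-D3(BJ)/def2-SVP in the gas phase; barriers are measured from the minimum at the reactant end of the path. Half of the card's barriers lie under 36.9 kcal/mol, half over it; the middle eight tenths reach from 29.6 kcal/mol to 38.4 kcal/mol. The card's test on itself: each member is left out in turn and given the median of the others; the mean absolute error is 2.7 kcal/mol, and 53% of the estimates lie within two kcal/mol. This reaction's own estimate, made without it, is 36.9 kcal/mol. The barrier that the calculation finds for this reaction is 35.7 kcal/mol. That lies inside the span of the card's middle eight tenths. At 1.2 kcal/mol too high, the estimate's miss is smaller than the card's mean error of 2.7 kcal/mol. The two breaking bonds go by length on the card: the shorter of each reaction with the shorter ones, the longer with the longer; at the saddle point, the card has the shorter breaking bond (C9-S8 here) between 2.13 Å and 2.29 Å in eight of ten reactions and estimates 2.22 Å; calculated: 2.23 Å; the card has the longer breaking bond (C1-S8 here) between 2.41 Å and 2.49 Å in eight of ten reactions and estimates 2.46 Å; calculated: 2.43 Å.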